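What barrier does this reaction have, `Fc1ccccc1[C:6]([CH:4]=[C:8]=[O:5])=[O:2].C[C:9](C(F)(F)F)=[O:1]>>C[C@@:9]1(C(F)(F)F)[O:2][C:6](c2ccccc2F)=[CH:4][C:8](=[O:5])[O:1]1`, and how far does that figure differ from one calculation to the next?

Start with the bonds that have to be made and broken. O2-C9 forms and C8-O1 forms, and those are the two new bonds. No bond is lost outright in this step, so look at the double bonds instead. O2-C6 drops to a single bond, C4-C8 drops to a single bond, C9-O1 drops to a single bond, and C6-C4 rises to a double bond.

Now take the structures slowly, atom by atom. On the left stands the ketene. O5 is double-bonded to C8, C8 is double-bonded to C4, and C4 carries one hydrogen and joins C6. C6 holds O2 as a ketone oxygen and also bears the ortho-fluorophenyl ring. This molecule therefore holds a ketone and a ketene side by side, with C4 between their carbons. On the right stands a second ketone: C9 is double-bonded to O1 and carries a methyl group and a trifluoromethyl group.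

Next, read the product. Its ring has six atoms. Walk round it from C9: O2, C6, C4, C8, O1, and back to C9. O2 and O1 each link two ring carbons, and C9 is the carbon they share. C6 still bears the aryl ring, C4 still bears its hydrogen, and C8 carries O5 as a carbonyl oxygen. C9 keeps the methyl and trifluoromethyl groups and is now a stereocentre with four different substituents. Every atom on the left reappears on the right, and one product comes from two molecules.

What remains is the energy of getting there.

Each number in a solvent rests on single points at the gas-phase geometries, in electronic energy at B3LYP-D3(BJ)/def2-SVP, and is set against the gas phase; the barrier is counted from the complex of the two partners; up to 0.5 kcal/mol counts as about the same.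

The calculation gives this step a barrier of 5.9 kcal/mol in the gas phase.

The conductor-like model raises the barrier by 1.4 kcal/mol in acetonitrile and raises it by 0.8 kcal/mol in toluene.

C8 and C9 are the two carbons that take on a new oxygen in this step.

SMD raises the barrier by 0.9 kcal/mol in acetonitrile and raises it by 0.3 kcal/mol in toluene: the second counts as about the same as in the gas phase.

O1 and O2 are the two oxygens that end up inside the ring of the product.

Which of the two continuum models is used, the conductor-like one or SMD, moves the barrier by no more than 0.5 kcal/mol for either solvent.

The charges are IAO charges.

The labelled atoms, as drawn, are the ketone oxygen O2 with its carbon C6, the carbon C4, the ketene carbon C8 with O5, and the ketone carbon C9 with O1; at them O2-C9 forms, C8-O1 forms, O2-C6, C4-C8 and C9-O1 each drop to a single bond, and C6-C4 rises to a double bond.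

Signs aside, the labelled atoms bear about as much charge at the transition state as at the reactant end of the path.

In every 100 steps computed alike whose labelled atoms bear about as much charge, signs aside, at the transition state, acetonitrile in the conductor-like model lowers the barrier in 47, raises it in 18 and leaves it about the same in 35: this step belongs to the 18 with the higher barrier; in SMD acetonitrile raises this step's barrier.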